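Notes to self on the ring opening of `[CH:1]#[C:4][C@@H:2]1[NH:9][C@@H]1C`. Bonds to track: N9-H2 forms, C2-H2 breaks, N9-C2 breaks. With labels the whole step is `C[C@H]1[NH:9][C@H:2]1[C:4]#[CH:1]>>C[C@@H]([NH2:9])[C-:2]=[C:4]=[CH+:1]`.

Reading the reactant: C2 is a ring carbon of the three-membered nitrogen ring. It carries H2, it is bonded to N9, and it holds the alkyne carbon C4, which is triply bonded to the terminal C1. The other ring carbon carries the methyl group and stays bonded to N9 throughout.

Reading the product `[CH+:1]=[C:4]=[C-:2][C@@H](C)[NH2:9]`: the former H2 now stands on N9, so the nitrogen is a primary amine on the methyl-bearing carbon. The ring is gone. C2 is drawn with a negative formal charge and C1 with a positive one. Along the chain, C2-C4 rises to a double bond and C4-C1 drops to a double bond in the drawing.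

At the saddle point the reacting atoms form a ring of three atoms: C2, H2 and N9. So the hydrogen moves between two atoms that are themselves bonded at the start.

The saddle point and the minima on both sides were optimised at B3LYP-D3(BJ)/def2-SVP; the other levels are single points on those geometries. Convention for what comes next: energies are given in electronic energy at B3LYP-D3(BJ)/def2-SVP in the gas phase, unless something else is named, and a barrier is counted from the minimum at the reactant end of the path.

Questions to answer. How high is the climb to this three-atom ring? How much does the number move when the dispersion term is left out, and when the level is changed on the same set of geometries? Where does the product minimum lie?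

For the barriers, the calculation gives this: the barrier in electronic energy above the minimum at the reactant end of the path in the gas phase, always with the saddle point and the minima on both sides as optimised at B3LYP-D3(BJ)/def2-SVP, comes to 61.0 kcal/mol at B3LYP-D3(BJ)/def2-SVP, 61.2 kcal/mol at B3LYP/def2-SVP and 62.7 kcal/mol at ωB97M-V/def2-TZVP.

Reaction energies next, same order of levels. The geometry's own level gives a reaction energy in electronic energy between the minima at the two ends of the path at B3LYP-D3(BJ)/def2-SVP in the gas phase that comes to 47.4 kcal/mol. The calculation then gives a reaction energy in electronic energy between the minima at the two ends of the path at B3LYP/def2-SVP//B3LYP-D3(BJ)/def2-SVP in the gas phase that comes to 47.8 kcal/mol. The third value is a reaction energy in electronic energy between the minima at the two ends of the path at ωB97M-V/def2-TZVP//B3LYP-D3(BJ)/def2-SVP in the gas phase that comes to 50.5 kcal/mol.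

Now the shifts in the barrier. On the dispersion term, at B3LYP-D3(BJ)/def2-SVP, in electronic energy, the D3(BJ) dispersion term moves the barrier, counted from the minimum at the reactant end of the path, by 0.2 kcal/mol, which counts as about the same. For the change of level, the calculation says that going from B3LYP-D3(BJ)/def2-SVP to ωB97M-V/def2-TZVP//B3LYP-D3(BJ)/def2-SVP, in electronic energy in the gas phase, raises the barrier, counted from the minimum at the reactant end of the path, by 1.7 kcal/mol.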